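Student: In the step `C=[CH:9][CH:8]=O.C[CH:6]=[CH2:7]>>C=[CH:9][CH2:7][CH:6](C)[CH:8]=O`, which bonds change, and how high is the barrier?

Tutor: Let us read the drawings before any number. The reactant `C=[CH:9][CH:8]=O` has an aldehyde carbon, C8, which carries the oxygen and is bonded to C9. C9 is one end of a carbon-carbon double bond whose other end is an unlabelled methylene group. The reactant `C[CH:6]=[CH2:7]` has a double bond between C6 and C7. C6 bears the methyl group, and C7 is the methylene end.

Now the product, `C=[CH:9][CH2:7][CH:6](C)[CH:8]=O`. Here C6 carries the methyl group and the aldehyde group, and C7 stands between C6 and the vinyl carbon C9. So C6-C8 forms, C7-C9 forms, and C8-C9 breaks. C6-C7 drops to a single bond. The two alkene carbons have been set into the single bond between C8 and C9, and the four reacting atoms make a ring of four at the saddle point.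

What would one expect from the drawings alone? The forecaster reasoned that a four-centre exchange of this kind has no cyclic six-electron arrangement to help it, so the barrier should be very high. It reasoned that a strong single bond between carbons would have to be nearly broken while the two new bonds were still long. The forecaster thought that the carbonyl and vinyl neighbours of C8 and C9 would soften this cost somewhat, and that the methyl group would stabilise positive character on C6. On the two new bonds, the forecaster argued from polarisation. It pictured C7 as the more nucleophilic carbon of the alkene and mistakenly expected C9 to be the electrophilic site of the other partner, as in a conjugate addition, where that site is in fact the unlabelled methylene carbon. On that mistaken premise, C7-C9 should be the more advanced and moderately short, while C6-C8 would remain long.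

Now to the saddle point. The calculated geometry shows 1.71 Å for C6-C8 and 1.98 Å for C7-C9 and 1.66 Å for C8-C9 at the transition state. On the bond to the aldehyde carbon: the forecast of 2.35 Å for C6-C8 is 0.64 Å longer than the calculated value. On the bond to the vinyl carbon: the forecast of 2.10 Å for C7-C9 is 0.12 Å longer than the calculated value and counts as a hit.

Lengths alone do not tell how far each bond has changed, and for that we need bond orders. A word on terms: by bond order is meant the Wiberg bond order in the IAO basis, by charge the IAO charge, at B3LYP-D3(BJ)/def2-SVP on the data set's geometries. On the two new bonds: the bond order of C6-C8 at the transition state, 0.69, is larger than that of C7-C9, 0.43. Expressed as shares of the whole change, C6-C8 stands at 71% of its change in bond order at the transition state, and C7-C9 stands at 42% of its change in bond order. For the bond that is given up, C8-C9 stands at 31% of its change in bond order. Between that bond and the new bond at C8: C6-C8 is further along than C8-C9 at the transition state. The forecast that C8-C9 would be nearly broken while the two new bonds were still long does not hold. The former double bond appears as C6-C7 with a bond order of 1.15 at the transition state. On which new bond has come further: the blind forecast that C7-C9 would be further along than C6-C8 at the transition state does not hold: at the transition state, C7-C9 is less advanced than C6-C8. Over the whole set, the three forming and breaking bonds have made 48% of their change in bond order on average at the transition state, and the saddle point is central. The calculation also gives a synchronicity of 0.76 at the transition state.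

Where does the charge sit in the four-membered ring? The calculation finds C8 with a charge of 0.21 e at the transition state and C9 with a charge of -0.17 e. The two alkene carbons appear as C7 with a charge of -0.13 e and C6 with a charge of -0.16 e.

Only now the energies, and a convention is needed: the level is B3LYP-D3/TZVP in the gas phase and the energies are given in electronic energy, unless something else is named; a barrier is counted from the separate reactants, each as the data set optimised it on its own. The RGD1 data set reports no path followed from this saddle point at a DFT level; it assigned the saddle point to this reaction with a trained classifier; the energies, at B3LYP-D3/TZVP, are the set's own, and the bond orders and charges are ours, at B3LYP-D3(BJ)/def2-SVP on the set's geometries. For the forward direction the calculation gives a 65.4 kcal/mol barrier in electronic energy at B3LYP-D3/TZVP in the gas phase (above the separate reactants, each as the data set optimised it on its own). On that height: the blind forecast of 62.0 kcal/mol for the barrier in electronic energy at B3LYP-D3/TZVP in the gas phase (above the separate reactants, each as the data set optimised it on its own) lies 3.4 kcal/mol under the calculated value. Setting the two sides next to each other, the calculation gives a reaction energy in electronic energy at B3LYP-D3/TZVP in the gas phase (between the molecules of the two sides, each as the data set optimised it on its own) that comes to -18.2 kcal/mol. For the way back the calculation gives a reverse barrier of 83.6 kcal/mol in electronic energy at B3LYP-D3/TZVP in the gas phase (above the product as the data set optimised it on its own).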